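The forecaster could see the drawn structures, the bonds that change, and the level and medium asked about; it saw no geometry, no energy and no bond order from the calculation. The reactant `C=[CH:2][NH:6][CH:9](C)[NH:8]C` has two nitrogen atoms, N6 and N8, both bonded to the methine carbon C9. N6 is also bonded to the vinyl carbon C2, and N8 bears a methyl group. The products are `[H]/[N:6]=[CH:9]/C` and `C=[CH:2][NH:8]C`. Between these pictures N8-C2 forms, N6-C2 breaks and C9-N8 breaks, while C9-N6 rises to a double bond. The four reacting atoms C2, N6, C9 and N8 form a ring of four at the transition state.

The forecaster reasoned that a ring of four atoms would force acute angles at the migrating carbon and at C9. It reasoned that the vinyl group could give little help through its pi system, since the substituted carbon itself would be the atom that changes partners. The forecaster thought that the nitrogen lone pairs and the methyl groups would ease the cost somewhat. It still expected a barrier above that of shifts through rings of six atoms. The forecaster assumed that the two sides would differ little in energy, and it concluded that the transition state should be central. The migrating carbon was expected to stand at roughly equal distances from both nitrogen atoms, with the forming bond guessed slightly longer than the breaking one.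

The geometry of the saddle point comes next. The calculation gives N8-C2 at 1.59 Å and N6-C2 at 1.86 Å and C9-N8 at 1.59 Å at the transition state. For the two bonds at C2, N6-C2 at the transition state, 1.86 Å, is longer than N8-C2, 1.59 Å. A word on definitions belongs before the electronic description: the charges are IAO charges and the bond orders are of Wiberg's kind, in the IAO basis, at B3LYP-D3(BJ)/def2-SVP on the data set's geometries. On these definitions the calculation gives an N8-C2 bond order of 0.79 at the transition state, an N6-C2 bond order of 0.53 and a C9-N8 bond order of 0.80. The bond that becomes the imine bond shows a C9-N6 bond order of 1.12. On how far each bond at C2 has come: N8-C2 has made 68% of its change in bond order, and N6-C2 has made 54% of its change in bond order. For the third bond, C9-N8 has made 20% of its change in bond order. Over the set, on average the three forming and breaking bonds stand at 47% of their change in bond order.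

The energies need a convention: unless something else is named, an energy here is an electronic energy at B3LYP-D3/TZVP in the gas phase, and a barrier is counted from the reactant as the data set optimised it on its own. The energies are the RGD1 data set's own, at B3LYP-D3/TZVP; the set assigned the saddle point to this reaction with a trained classifier and reports no path followed from it at a DFT level; bond orders and charges are ours, at B3LYP-D3(BJ)/def2-SVP on the data set's geometries. For the forward direction the calculation gives a barrier of 71.1 kcal/mol in electronic energy at B3LYP-D3/TZVP in the gas phase (above the reactant as the data set optimised it on its own). Between the two sides it gives a reaction energy of 12.8 kcal/mol in electronic energy at B3LYP-D3/TZVP in the gas phase (between the molecules of the two sides, each as the data set optimised it on its own). At this level, with the products taken separately, the calculation puts the two sides further apart in energy than the forecaster assumed. For the back reaction it gives a reverse barrier of 58.3 kcal/mol in electronic energy at B3LYP-D3/TZVP in the gas phase (above the separate products, each as the data set optimised it on its own).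

The verdicts can now be set out item by item. On the height of the saddle point, the blind forecast of 50.0 kcal/mol for the barrier in electronic energy at B3LYP-D3/TZVP in the gas phase (above the reactant as the data set optimised it on its own) came out 21.1 kcal/mol too low. On the forming bond, the blind forecast of 2.02 Å for N8-C2 at the transition state came out 0.43 Å too long. On the breaking bond at the same carbon, the forecast of 1.92 Å for N6-C2 came out 0.06 Å too long, which counts as a hit. On the character of the saddle point, the blind forecast that the transition state would be central holds: the transition state is central.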